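Which groups sit on the reacting atoms of `Br[c:1]1[cH:4][cH:6]o[cH:8]1.O=[N+]([O-])/[CH:5]=[CH:3]/C1CC1>>O=[N+]([O-])[C@H:5]1[C@@H:6]2O[C@@H:8]([C:1](Br)=[CH:4]2)[C@@H:3]1C1CC1`? In the furan ring, C6 and C8 are the two carbons bonded to oxygen. C1 carries the bromine and stands next to C8. On the alkene, C5 carries the nitro group and C3 carries the cyclopropyl group.

As drawn, from left to right, this step is a Diels-Alder reaction.

Which bonds change? C6-C5 forms and C8-C3 forms. C5-C3 drops to a single bond, C6-C4 drops to a single bond, C1-C8 drops to a single bond, and C4-C1 rises to a double bond. At the transition state the reacting atoms form a ring of six atoms, endo with respect to the nitro group.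

What should these structures cost? The forecaster reasoned that the nitro group would make the alkene a willing partner for the furan. It expected the bromine on C1 to raise the barrier and the cyclopropyl group on C3 to reduce the alkene's reactivity. Breaking up the delocalised ring should keep the barrier above that of a simple diene. The same cost should make the step less downhill than with an open-chain diene. The forecaster assumed that the two new bonds would still leave the product clearly below the separated molecules.

How high is the barrier? Unless something else is named, barriers are counted from the separated molecules and given in electronic energy, in the gas phase, at ωB97M-V/def2-TZVP//B3LYP-D3(BJ)/def2-SVP. The calculation arrives at a barrier of 17.2 kcal/mol above the separated molecules, in electronic energy at ωB97M-V/def2-TZVP//B3LYP-D3(BJ)/def2-SVP in the gas phase. The blind forecast of 17.0 kcal/mol for the barrier in electronic energy above the separated molecules at ωB97M-V/def2-TZVP//B3LYP-D3(BJ)/def2-SVP in the gas phase proved 0.2 kcal/mol too low, which counts as a hit.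

Does the count have another starting point? The complex of the two partners is the minimum at the reactant end of the path. Counted from there, the saddle point stands at a barrier of 24.1 kcal/mol above the complex of the two partners, in electronic energy at ωB97M-V/def2-TZVP//B3LYP-D3(BJ)/def2-SVP in the gas phase. How far apart do the two starting points lie? Counted from the complex of the two partners the barrier in electronic energy at B3LYP-D3(BJ)/def2-SVP in the gas phase is 9.4 kcal/mol higher than counted from the separated molecules. The depth of the complex is no sharp number here: in a double-zeta basis close partners borrow each other's basis functions, and that lowers both the complex and the transition state by a few kcal/mol against the separated molecules.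

What do other levels make of the same geometries? On the geometries optimised at B3LYP-D3(BJ)/def2-SVP, the saddle point's and those of the minima on both sides, the barrier in electronic energy above the separated molecules in the gas phase comes to 13.8 kcal/mol at B3LYP-D3(BJ)/def2-SVP, 18.1 kcal/mol at B3LYP-D3(BJ)/def2-TZVP, 17.8 kcal/mol at M06-2X/def2-TZVP, 19.9 kcal/mol at ωB97X-D/def2-TZVP and 17.2 kcal/mol at ωB97M-V/def2-TZVP.

How far does each one move from the level of the geometry? Going from B3LYP-D3(BJ)/def2-SVP to B3LYP-D3(BJ)/def2-TZVP//B3LYP-D3(BJ)/def2-SVP, in electronic energy in the gas phase, raises the barrier, counted from the separated molecules, by 4.3 kcal/mol. Likewise, going from B3LYP-D3(BJ)/def2-SVP to M06-2X/def2-TZVP//B3LYP-D3(BJ)/def2-SVP, in electronic energy in the gas phase, raises the barrier, counted from the separated molecules, by 4.0 kcal/mol. Finally, going from B3LYP-D3(BJ)/def2-SVP to ωB97X-D/def2-TZVP//B3LYP-D3(BJ)/def2-SVP, in electronic energy in the gas phase, raises the barrier, counted from the separated molecules, by 6.1 kcal/mol.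

Where does the step lead? The step has a reaction energy of -16.4 kcal/mol between the separate, relaxed molecules of the two sides, in electronic energy at ωB97M-V/def2-TZVP//B3LYP-D3(BJ)/def2-SVP in the gas phase. The blind forecast of -15.0 kcal/mol for the reaction energy in electronic energy between the separate, relaxed molecules of the two sides at ωB97M-V/def2-TZVP//B3LYP-D3(BJ)/def2-SVP in the gas phase proved 1.4 kcal/mol too high, which counts as a hit. The path shows a reaction energy of -9.5 kcal/mol between the minima at the two ends of the path, in electronic energy at ωB97M-V/def2-TZVP//B3LYP-D3(BJ)/def2-SVP in the gas phase. It also shows a reaction energy of -2.4 kcal/mol between the minima at the two ends of the path, in electronic energy at B3LYP-D3(BJ)/def2-SVP in the gas phase.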